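A: The bonds at stake in `COC(=O)[CH-:1][S@@+:6](C)[CH2:9][C:3](c1ccoc1)=[CH2:5]>>COC(=O)[C@@H:1]([CH2:5][C:3](c1ccoc1)=[CH2:9])[S:6]C`: C1-C5 forms and C9-S6 breaks. Reading the labels, S6 carries a positive charge and a methyl group on the left, and C1 carries a negative charge and the ester group. C1 stays bonded to S6 across the arrow, and S6 ends neutral. C3 keeps the furan ring. C5-C3 drops to a single bond and C3-C9 rises to a double bond.

B: So C5, the methylene end of the alkene, becomes the carbon joined to C1, and C9 becomes the new methylene end.

A: The step drawn here, read from left to right, is a [2,3]-sigmatropic rearrangement of an allylic sulfonium or ammonium ylide.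

B: Where do the geometries come from?

A: The saddle point and the minima on both sides were optimised at B3LYP-D3(BJ)/def2-SVP. Every other level here is a single point on those geometries.

B: Then two questions are open. How high is the barrier at the level of the geometries, and what do the single points give for this same saddle point?

A: For the numbers, the level here is B3LYP-D3(BJ)/def2-SVP in the gas phase and the kind of energy electronic energy, save where another is named; a barrier is measured from the reactant at its lowest located minimum. The calculation gives a 10.5 kcal/mol barrier above the reactant at its lowest located minimum, in electronic energy at B3LYP-D3(BJ)/def2-SVP in the gas phase.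

B: And at M06-2X/6-311+G(d,p)?

A: This single point yields a 14.1 kcal/mol barrier above the reactant at its lowest located minimum, in electronic energy at M06-2X/6-311+G(d,p)//B3LYP-D3(BJ)/def2-SVP in the gas phase.

B: And at M06-2X/def2-TZVP?

A: Here the saddle point comes out with a 16.0 kcal/mol barrier above the reactant at its lowest located minimum, in electronic energy at M06-2X/def2-TZVP//B3LYP-D3(BJ)/def2-SVP in the gas phase.

B: Now the reaction energies, in the same sequence of levels. What separates the two ends of the step?

A: Between the two ends stands a -35.8 kcal/mol reaction energy between the reactant and the product, each at its lowest located minimum, in electronic energy at B3LYP-D3(BJ)/def2-SVP in the gas phase. The next single point brings a -37.5 kcal/mol reaction energy between the reactant and the product, each at its lowest located minimum, in electronic energy at M06-2X/6-311+G(d,p)//B3LYP-D3(BJ)/def2-SVP in the gas phase. The remaining one brings a -33.3 kcal/mol reaction energy between the reactant and the product, each at its lowest located minimum, in electronic energy at M06-2X/def2-TZVP//B3LYP-D3(BJ)/def2-SVP in the gas phase.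

B: Back to the saddle point. What lies between the barrier at the level of the geometries and the barrier from each single point?

A: Set against B3LYP-D3(BJ)/def2-SVP, M06-2X/6-311+G(d,p)//B3LYP-D3(BJ)/def2-SVP raises the barrier, counted from the reactant at its lowest located minimum, by 3.6 kcal/mol, both in electronic energy in the gas phase.

B: And for the other single point?

A: Set against B3LYP-D3(BJ)/def2-SVP, M06-2X/def2-TZVP//B3LYP-D3(BJ)/def2-SVP raises the barrier, counted from the reactant at its lowest located minimum, by 5.5 kcal/mol, both in electronic energy in the gas phase.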